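`C[Si:4](C)(C)[C:6](c1cccc(C(F)(F)F)c1)=[O:3]`

Si4-O3 has to be made and Si4-C6 has to be broken in the step `C[Si:4](C)(C)[C:6](c1cccc(C(F)(F)F)c1)=[O:3]>>C[Si:4](C)(C)[O:3][C:6]c1cccc(C(F)(F)F)c1`.

As drawn, from left to right, this step is a 1,2-shift of silicon from carbon to oxygen in an acylsilane.

What is the reactant? C6 is a carbonyl carbon, doubly bonded to O3, and it carries two further groups. One is the trimethylsilyl group, attached through Si4. The other is a benzene ring, which bears a trifluoromethyl group in the meta position relative to C6. O3 is bonded to C6 alone, and Si4 carries three methyl groups besides C6.

Which atoms take part? All the bond changes lie among three atoms: Si4, C6 and O3. The three methyl groups, the benzene ring and the trifluoromethyl group appear unchanged on both sides of the reaction as drawn, and both sides are neutral, with no formal charge on any atom.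

What changes among those three atoms? One bond forms and one breaks. Si4-C6 breaks, and Si4-O3 forms as a new bond. C6-O3 drops to a single bond. Si4 keeps four neighbours, with O3 taking the place of C6.

What is the product? It is `C[Si:4](C)(C)[O:3][C:6]c1cccc(C(F)(F)F)c1`, a siloxycarbene. O3 now bridges Si4 and C6. C6 now bears two groups, O3 and the benzene ring, and no hydrogen: as drawn, it is a carbene carbon.

Electronic energies in the gas phase, barriers from the reactant at its lowest located minimum; both levels on geometries from B3LYP-D3(BJ)/def2-SVP.

From M06-2X/def2-TZVP to ωB97M-V/def2-TZVP this step's barrier goes from 29.7 kcal/mol to 29.4 kcal/mol: by -0.3 kcal/mol. Over 41 steps of the class, computed alike, that change has a median of -0.2 kcal/mol; its middle eight tenths run from -0.5 kcal/mol to 0.0 kcal/mol: this step lies inside that span. The class's median move, -0.2 kcal/mol, is small: what counts on a next step of this class computed alike is the allowance: the barrier at M06-2X/def2-TZVP with the median added came within 0.3 kcal/mol of the barrier at ωB97M-V/def2-TZVP in eight of ten or more of these steps. This step's own sum, 29.5 kcal/mol, misses its barrier at ωB97M-V/def2-TZVP by 0.1 kcal/mol: within the allowance; without the median added the miss is 0.3 kcal/mol; this step is itself among the 41 steps counted.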